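`C[Si-:9](C)[S@H+:3]CCC(F)F`

Which bonds get made and broken among Si9, S3 and H3? Start from the drawing: `C[Si-:9](C)[S@H+:3]CCC(F)F>>C[SiH:9](C)[S:3]CCC(F)F`. The step drawn here, read from left to right, is a shift of a hydrogen from sulfur to silicon in the Lewis adduct of a silylene with a single thiol molecule, the second half of the insertion into the S-H bond, computed in the gas phase. Si9-H3 forms and S3-H3 breaks: H3 passes from S3 to Si9. In the reactant, Si9 carries two methyl groups and a formal negative charge, and has no hydrogen. Its third bond goes to S3, which bears a formal positive charge, H3 and a chain of three carbons. That chain runs through two methylene groups to a terminal carbon with two fluorines and one hydrogen. The drawing also marks S3 as a stereocentre. In the product, neither Si9 nor S3 bears a formal charge. Si9 has four bonds, to two methyl carbons, the former H3 and S3, and S3 has two, to Si9 and the chain. The zero of every barrier is the reactant at its lowest located minimum; every structure stays as optimised in the gas phase; a solvent model changes the energy alone; the level is B3LYP-D3(BJ)/def2-SVP throughout, and the kind of energy is electronic. This step's barrier stands at 9.9 kcal/mol in the gas phase and at 11.7 kcal/mol in a conductor-like polarizable continuum model of toluene, a shift of +1.8 kcal/mol with the change of medium. Across the 141 steps counted in this class, the shift of the barrier has +2.0 kcal/mol as its median and +1.5 kcal/mol to +2.4 kcal/mol as the span of eight in ten; this step is not one of the counted; it lies within that span. If a further step of this class is in question, its barrier in the gas phase plus 2.0 kcal/mol stands for the one in the conductor-like model of toluene, plus or minus 0.5 kcal/mol, the span's greatest distance from the median; the margin speaks of the shift alone and leaves open whether the continuum model is right. Carried out on this step, the rule gives 9.9 kcal/mol plus 2.0 kcal/mol, that is 11.9 kcal/mol; the calculation in the conductor-like model of toluene gives 11.7 kcal/mol, a distance of 0.2 kcal/mol, inside the margin; the barrier in the gas phase, left as it is, lies 1.8 kcal/mol from the value computed in the conductor-like model of toluene.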